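The reactant `[H]/N=[C:9](\[NH2:5])[CH:8](C)C[C:7](O)=[O:4]` carries an amidine group on C8 and a carboxylic acid group two carbons away. C9 is the amidine carbon, bonded to C8, to an imine nitrogen and to the amino nitrogen N5, which holds H5. C7 is the acid carbon, drawn with a double bond to O4. The products are `C[CH:8]1C[C:7]1(O)[OH:4]`, a three-membered carbon ring with two hydroxyl groups on C7, and `N=[C:9]=[NH:5]`, in which C9 stands between two nitrogen atoms. Reading one drawing against the other gives the bonds at stake. C8-C7 forms and closes the small ring. C8-C9 breaks and releases the nitrogen fragment. N5-H5 breaks, and O4-H5 forms, so that the hydrogen passes from the amino nitrogen to the acid oxygen. C7-O4 drops to a single bond, and C9-N5 rises to a double bond. The reacting atoms C8, C7, O4, H5, N5 and C9 form a ring of six atoms at the transition state.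

How high is the climb to such a saddle point? For what follows, the level is ωB97M-V/def2-TZVP//B3LYP-D3(BJ)/def2-SVP in the gas phase and the energies are given in electronic energy, unless something else is named; a barrier is counted from the minimum at the reactant end of the path. For this reaction the optimised path has a barrier of 98.3 kcal/mol in electronic energy above the minimum at the reactant end of the path at ωB97M-V/def2-TZVP//B3LYP-D3(BJ)/def2-SVP in the gas phase. The two ends of the path are separated by a reaction energy of 55.0 kcal/mol in electronic energy between the minima at the two ends of the path at ωB97M-V/def2-TZVP//B3LYP-D3(BJ)/def2-SVP in the gas phase. As to where the saddle point lies between them, this is a central transition state.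

What could have been said of this barrier from related reactions alone? What makes these reactions one class: C8-C7 and O4-H5 form, C8-C9 and N5-H5 break, and C9-N5 and C7-O4 change their bond order; one reactant molecule; the RGD1 data set, computed anew at B3LYP-D3(BJ)/def2-SVP. Nothing else is shared by rule. The numbers of the class are counted over 47 of the reactions of this class from the RGD1 data set that we have computed anew, each with a path of our own that joins its two ends. Over these reactions the count yields a median barrier of the class of 69.4 kcal/mol in electronic energy above the minimum at the reactant end of the path. Toward the bottom of the distribution stands a 10th-percentile barrier of the class of 50.7 kcal/mol. Applied to the present case, the class card's estimate of 69.3 kcal/mol for the barrier in electronic energy above the minimum at the reactant end of the path at ωB97M-V/def2-TZVP//B3LYP-D3(BJ)/def2-SVP in the gas phase, made without this reaction, came out 29.0 kcal/mol too low. The quality of the card as a predictor is told by a mean absolute error of 12.1 kcal/mol for the card's own estimate of the barrier in electronic energy (the median of the other members), each member left out in turn.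

How do the lengths at this saddle point stand beside the card's numbers? For C8-C9 the card holds a median C8-C9 length of 2.38 Å at the transition states of the class and a 10th-percentile C8-C9 length of 2.14 Å. For this reaction, the class card's estimate of 2.38 Å for C8-C9 at the transition state, made without this reaction, came out 0.02 Å too short, the optimised saddle point having C8-C9 at 2.40 Å at the transition state. For C8-C7 the card holds a 90th-percentile C8-C7 length of 2.19 Å at the transition states of the class. Here the class card's estimate of 1.99 Å for C8-C7 at the transition state, made without this reaction, came out 0.09 Å too long, against C8-C7 at 1.90 Å at the transition state. Where is H5 on its way from N5 to O4? The card holds a median N5-H5 length of 1.08 Å at the transition states of the class. On the nitrogen side, the class card's estimate of 1.08 Å for N5-H5 at the transition state, made without this reaction, came out 0.22 Å too short, and the saddle point has N5-H5 at 1.30 Å at the transition state. On the oxygen side, the class card's estimate of 1.57 Å for O4-H5 at the transition state, made without this reaction, came out 0.43 Å too long, and the saddle point has O4-H5 at 1.14 Å at the transition state. How far have these bonds changed? For this question the bond orders are of Wiberg's kind, in the IAO basis, at B3LYP-D3(BJ)/def2-SVP. By that measure, C8-C7, O4-H5 and N5-H5 are about equally far along at the transition state.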